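`C[Si](C)(C)O[C:6]1=[C:8](Cl)[CH2:7][O:3][C:2](=O)[CH2:1]1>>C[Si](C)(C)O[C:6]([C:8](Cl)=[CH2:7])=[CH2:1].O=[C:2]=[O:3]`

`CO[C:6]1=[C:8](Cl)[CH2:7][O:3][C:2](=O)[CH2:1]1>>CO[C:6]([C:8](Cl)=[CH2:7])=[CH2:1].O=[C:2]=[O:3]`

As drawn, from left to right, either reaction is a retro-hetero-Diels-Alder loss of carbon dioxide from a 3,6-dihydro-2-pyranone to a diene.

The single change: the trimethylsiloxy member has a trimethylsiloxy group on C6, and the methoxy member has a methoxy group there. Everything else in the two drawings is identical. Each reactant is a six-membered ring with one ring oxygen. Walking round it: C1, C2, O3, C7, C8, C6, then back to C1. C1 and C7 are methylene carbons, C2 is the ester carbonyl carbon, C6 and C8 share the ring double bond, and C8 carries the chlorine.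

In both members two ring bonds break, C1-C2 and C7-O3. C6-C8 drops to a single bond, C1-C6 and C8-C7 each rise to a double bond, and O3-C2 rises to a double bond. Note for later: the changed group is attached through its oxygen to C6. C6 is in neither breaking bond, but it sits directly next to C1, one end of C1-C2, and both of its ring bonds change order.

Each reaction gives two products: carbon dioxide, made of C2, O3 and the carbonyl oxygen, and an open-chain diene with C1 and C7 as its methylene ends. The diene keeps the chlorine on C8 and the member's group on C6.

Every barrier below is an electronic energy in the gas phase; a gap is called only where it is larger than 1.0 kcal/mol; both levels use one set of geometries, optimised at B3LYP-D3(BJ)/def2-SVP; both members' barriers are counted from the reactant at its lowest located minimum.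

At B3LYP-D3(BJ)/def2-SVP one finds a barrier of 32.5 kcal/mol for the trimethylsiloxy member and of 32.5 kcal/mol for the methoxy member; to the tenth there is no gap: too close to call.

For the trimethylsiloxy member the barrier at B3LYP-D3(BJ)/def2-TZVP is 29.8 kcal/mol, for the methoxy member it is 28.6 kcal/mol; the methoxy member's is the lower by 1.2 kcal/mol.

Between B3LYP-D3(BJ)/def2-SVP and B3LYP-D3(BJ)/def2-TZVP the two barriers move by -2.7 kcal/mol (the trimethylsiloxy member) and -3.9 kcal/mol (the methoxy member); the gap, the methoxy member's barrier less the trimethylsiloxy member's, goes from 0.0 kcal/mol to -1.2 kcal/mol: a move of 1.2 kcal/mol.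

Over 387 counted pairs, made of 306 reactions of this class, the median size of a barrier's move is 3.0 kcal/mol, that of a gap's move 0.4 kcal/mol; 0.8 kcal/mol or less is the move of eight gaps in ten; the order that is called at B3LYP-D3(BJ)/def2-SVP, in 267 pairs, stands at B3LYP-D3(BJ)/def2-TZVP in 244, is turned round in none and is too close to call in 23; the count takes in this pair too.

For a further pair of this class, the gap at B3LYP-D3(BJ)/def2-SVP stands for the gap at B3LYP-D3(BJ)/def2-TZVP, give or take 0.8 kcal/mol in eight cases of ten; a single barrier is another matter: its median move, 3.0 kcal/mol, is at least twice the gap's, 0.4 kcal/mol; none of these numbers says how accurate either level is.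

Worked on this pair: a move of 1.2 kcal/mol, beyond the allowance of 0.8 kcal/mol; the order of the two is too close to call at B3LYP-D3(BJ)/def2-SVP and called at B3LYP-D3(BJ)/def2-TZVP, with the methoxy member the lower.

How often such an estimate holds was counted on some computed cases of the class; for further cases it may hold less often.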